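Start with the groups on the reacting atoms in `CS[C:3](=[S:5])[O:8][C@H:4](C(C)=O)[CH2:7]c1ccccc1>>CS[C:3]([SH:5])=[O:8].CC(=O)/[CH:4]=[CH:7]\c1ccccc1`. C4 carries an acetyl group and the oxygen O8. Its neighbour C7 carries a phenyl ring and H7. O8 is bonded to C3, and C3 holds the thione sulfur S5 and a methylthio group.

The step drawn here, read from left to right, is a Chugaev elimination.

What has to change? C7-H7 breaks, S5-H7 forms and C4-O8 breaks. C7-C4 rises to a double bond, O8-C3 rises to a double bond and C3-S5 drops to a single bond. At the transition state the reacting atoms form a ring of six atoms.

What would you expect from these structures? The forecaster reasoned that the phenyl ring should stabilise negative charge developing on C7. It reasoned, mistakenly, that the acetyl group should stabilise positive character developing on C4, when in fact acetyl withdraws electrons and destabilises a neighbouring positive charge. The forecaster expected these groups to ease the barrier. It thought that the cis alkene should cost something, with phenyl and acetyl groups pressed together. For the reaction energy, the forecaster reasoned that exchanging a carbon-sulfur double bond for a carbon-oxygen double bond should pay. The cis isomer was expected to waste part of that gain, and the step should still run downhill.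

How high is the climb? Energies are given in electronic energy at ωB97M-V/def2-TZVP//B3LYP-D3(BJ)/def2-SVP in the gas phase, unless something else is named, and a barrier is counted from the reactant at its lowest located minimum. The calculation finds a 51.0 kcal/mol barrier in electronic energy above the reactant at its lowest located minimum at ωB97M-V/def2-TZVP//B3LYP-D3(BJ)/def2-SVP in the gas phase. The blind forecast of 33.0 kcal/mol for the barrier in electronic energy above the reactant at its lowest located minimum at ωB97M-V/def2-TZVP//B3LYP-D3(BJ)/def2-SVP in the gas phase lies 18.0 kcal/mol under the calculated value.

Now change the kind of energy. The first stop is a 46.7 kcal/mol barrier in electronic energy with zero-point energy above the reactant at its lowest located minimum at ωB97M-V/def2-TZVP//B3LYP-D3(BJ)/def2-SVP in the gas phase. Next you meet a 46.8 kcal/mol barrier in enthalpy above the reactant at its lowest located minimum at ωB97M-V/def2-TZVP//B3LYP-D3(BJ)/def2-SVP in the gas phase. Then comes a 46.4 kcal/mol barrier in free energy (harmonic, 1 atm) above the reactant at its lowest located minimum at ωB97M-V/def2-TZVP//B3LYP-D3(BJ)/def2-SVP in the gas phase. Treat the low modes separately and you have a 46.5 kcal/mol barrier in free energy (low modes after Grimme, 1 atm) above the reactant at its lowest located minimum at ωB97M-V/def2-TZVP//B3LYP-D3(BJ)/def2-SVP in the gas phase. The standard state of a free energy for a dissolved species is the reference concentration at which every species is taken to stand, in place of the reference pressure of a gas. On that footing you read a 46.4 kcal/mol barrier in free energy (harmonic, 1 M) above the reactant at its lowest located minimum at ωB97M-V/def2-TZVP//B3LYP-D3(BJ)/def2-SVP in the gas phase. The low-mode treatment there brings a 46.5 kcal/mol barrier in free energy (low modes after Grimme, 1 M) above the reactant at its lowest located minimum at ωB97M-V/def2-TZVP//B3LYP-D3(BJ)/def2-SVP in the gas phase.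

What if you keep the geometries and change the method? The barrier in electronic energy above the reactant at its lowest located minimum in the gas phase, always with the saddle point and the minima on both sides as optimised at B3LYP-D3(BJ)/def2-SVP, comes to 43.2 kcal/mol at B3LYP-D3(BJ)/def2-SVP, 44.0 kcal/mol at B3LYP-D3(BJ)/6-31G(d), 52.4 kcal/mol at M06-2X/def2-TZVP, 46.6 kcal/mol at PBE0-D3(BJ)/def2-SVP and 51.0 kcal/mol at ωB97M-V/def2-TZVP. Set against the geometry's own level, going from B3LYP-D3(BJ)/def2-SVP to B3LYP-D3(BJ)/6-31G(d)//B3LYP-D3(BJ)/def2-SVP, in electronic energy in the gas phase, moves the barrier, counted from the reactant at its lowest located minimum, by 0.8 kcal/mol, which counts as about the same. In the same comparison, going from B3LYP-D3(BJ)/def2-SVP to PBE0-D3(BJ)/def2-SVP//B3LYP-D3(BJ)/def2-SVP, in electronic energy in the gas phase, raises the barrier, counted from the reactant at its lowest located minimum, by 3.4 kcal/mol. One comparison remains: going from B3LYP-D3(BJ)/def2-SVP to M06-2X/def2-TZVP//B3LYP-D3(BJ)/def2-SVP, in electronic energy in the gas phase, raises the barrier, counted from the reactant at its lowest located minimum, by 9.2 kcal/mol.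

And a surrounding continuum? Going from the gas phase to a conductor-like polarizable continuum model of toluene at B3LYP-D3(BJ)/def2-SVP, in electronic energy, lowers the barrier, counted from the reactant at its lowest located minimum, by 1.3 kcal/mol. With the other model of that solvent, going from the gas phase to the SMD (solvation model based on density) continuum model of toluene at B3LYP-D3(BJ)/def2-SVP, in electronic energy, moves the barrier, counted from the reactant at its lowest located minimum, by 0.8 kcal/mol, which counts as about the same. Turn to the second solvent, and going from the gas phase to a conductor-like polarizable continuum model of acetonitrile at B3LYP-D3(BJ)/def2-SVP, in electronic energy, lowers the barrier, counted from the reactant at its lowest located minimum, by 2.6 kcal/mol. With its other model, going from the gas phase to the SMD (solvation model based on density) continuum model of acetonitrile at B3LYP-D3(BJ)/def2-SVP, in electronic energy, lowers the barrier, counted from the reactant at its lowest located minimum, by 2.5 kcal/mol.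

Where does the step lead? The path shows a reaction energy in electronic energy between the minima at the two ends of the path at B3LYP-D3(BJ)/def2-SVP in the gas phase that comes to 7.7 kcal/mol. It also shows a reaction energy in electronic energy between the minima at the two ends of the path at ωB97M-V/def2-TZVP//B3LYP-D3(BJ)/def2-SVP in the gas phase that comes to 12.0 kcal/mol. The products apart give a reaction energy in electronic energy between the separate, relaxed molecules of the two sides at ωB97M-V/def2-TZVP//B3LYP-D3(BJ)/def2-SVP in the gas phase that comes to 16.1 kcal/mol. The blind forecast of -2.0 kcal/mol for the reaction energy in electronic energy between the separate, relaxed molecules of the two sides at ωB97M-V/def2-TZVP//B3LYP-D3(BJ)/def2-SVP in the gas phase lies 18.1 kcal/mol under the calculated value.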